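`[Rh+2:3]<-1<-2<-3<-4(<-[n:1]5c(ccc(F)c5)-c5[cH:4]c6CN(CCn6n5)C(=O)c5cccc(OC)c5)([O:6]C(=[O:2])C(C)(C)C)<-[c]5(C)[c]1([c]2(C)[c]4(C)[c-]53C)C`

The organic partner is a fluorinated pyridine carrying a pyrazole on the carbon next to N1, and it sits on Rh3 through the pyridine nitrogen N1. The pyrazole is fused to a six-membered ring whose amide nitrogen bears a methoxybenzoyl group. The step is `[Rh+2:3]<-1<-2<-3<-4(<-[n:1]5c(ccc(F)c5)-c5[cH:4]c6CN(CCn6n5)C(=O)c5cccc(OC)c5)([O:6]C(=[O:2])C(C)(C)C)<-[c]5(C)[c]1([c]2(C)[c]4(C)[c-]53C)C>>[Rh+2:3]<-1<-2<-3<-4<-5([c:4]6c(-c7[n:1]1cc(F)cc7)nn1CCN(C(c7cccc(OC)c7)=O)Cc61)(<-[O:6]=C([OH:2])C(C)(C)C)<-[c]1([c]5([c]4(C)[c]3([c-]21C)C)C)C`. The step is a carbon-hydrogen cleavage at rhodium in which a bound carboxylate takes the hydrogen. The ligands of Rh3 at the start include pentamethylcyclopentadienyl and pivalate, and the pivalate holds Rh3 through O6 while O2 stays free. By the drawing, Rh3-C4 and H4-O2 form, and C4-H4 breaks. The source of both geometries and energies is OrbMol v2, a neural network potential. At the start C4 touches Rh3, though the drawing shows no bond. The complex is a singly charged cation, taken without a counterion.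

The forecaster saw a note on the starting form, the drawing and the kind of step, and no number. It reasoned that with C4, the only free carbon of the electron-rich pyrazole, already leaning toward Rh3, much of the cost of bringing the arene up and opening a site had been paid before the count began, which pointed to a modest barrier. It judged that the cationic metal stayed electrophilic despite the donating methylated ring and that the pyrazole carbon was nucleophilic, and it therefore pictured a saddle point of substantial electrophilic character, with the metal-carbon bond well developed and only slightly stretched from its final length. O2, it thought, was a fairly strong base, helped by the electron-releasing tert-butyl group and well placed in a six-membered arrangement to take H4, which it saw roughly shared between C4 and O2 at the transition state. The five-membered chelate through N1 and C4 seemed to carry little strain, although the biaryl link had to become nearly planar. The fluorine on the pyridine and the remote amide and methoxyaryl groups were taken to matter little, apart from weak contacts in the gas phase.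

OrbMol v2 imitates ωB97M-V/def2-TZVPD, and a small network trained at this level on like steps corrected the electronic energies. Zero-point energy is not part of the electronic energies, and a hydrogen moves in this step. Barriers count from the starting minimum, in gas-phase electronic energy. This step carries an activation barrier of 10.3 kcal/mol. The barrier belongs to one initial conformer. On the barrier the forecaster named 10.0 kcal/mol, which is 0.3 kcal/mol too low. The barrier is counted from the form with one free carboxylate arm, not from the chelate. The end minus the start comes to -0.1 kcal/mol, and the two count as level. Only this step of the cycle was computed.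

In the starting form Rh3-C4 is 2.51 Å, at the top of the barrier 2.20 Å, in the final form 2.04 Å. On Rh3-C4 at the saddle point the forecaster named 2.16 Å, which is 0.04 Å too short. C4-H4 is 1.08 Å in the starting form and 1.33 Å at the top of the barrier. For C4-H4 in the transition structure the guess stood at 1.36 Å, 0.03 Å too long. H4-O2 is 1.29 Å at the top of the barrier and 0.99 Å in the final form. Rh3, C4, H4, O2, the carboxyl carbon and O6 make up a six-membered ring during the transfer. At the top of the barrier the angle C4-H4-O2 comes to 174°. At the top of the barrier the angle O6-Rh3-C4 comes to 97°. The new chelate ring, made of Rh3, N1, the two linking carbons and C4, is five-membered. At the top of the barrier the angle N1-Rh3-C4 is 77°, in the final form 78°. The pivalic acid stays on the metal through O6, where Rh3-O6 runs from 2.05 Å through 2.09 Å at the top of the barrier to 2.17 Å.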